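`C[C:2](CCN1Cc2ccccc2C1=O)=[O:8].[FeH2:6]<-1<-2(<-[P:5](CC[NH:7]1CC[P:3]2(C)C)(C)C)<-[C-]#[O+]`

The lactam ring at the far end of the ketone's chain stays untouched on both sides of this step. H6a stays on Fe6. The pincer stays on Fe6 too. I write the step out once: `C[C:2](CCN1Cc2ccccc2C1=O)=[O:8].[FeH2:6]<-1<-2(<-[P:5](CC[NH:7]1CC[P:3]2(C)C)(C)C)<-[C-]#[O+]>>C[C@H:2](CCN1Cc2ccccc2C1=O)[O-:8].[FeH+:6]<-1<-2(<-[P:5](CC[NH:7]1CC[P:3]2(C)C)(C)C)<-[C-]#[O+]`. What happens here is the shift of a hydride from a pincer complex of iron to a carbonyl group, as far as the ion pair. One note on method first. A neural network potential named OrbMol v2 gave both energies and geometries. All three points were computed with paired spins, as a singlet.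

I look at the metal now. In the starting complex Fe6 carries carbon monoxide and an amine pincer with two dimethylphosphino arms. Two hydrides sit on Fe6, H6b and H6a. N7, P3 and P5 all reach Fe6 in the drawing, as does the carbon of the carbon monoxide. An arrow in the drawing is a bond whose two electrons come from the ligand. The partner is a ketone. C2 carries a methyl group, the chain and O8. The chain puts two methylene groups between C2 and the lactam nitrogen. The lactam ring is fused to a benzene ring. The two molecules form one complex at the start. In the drawing C2-H6b forms, and Fe6-H6b breaks. Fe6 ends as a cation in the drawing, and O8 ends as an alkoxide. I keep my eye on the amine hydrogen as well. H7 stays on N7, and at the end it holds O8 in an ion pair, and its own move was not followed.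

The forecaster saw the structures, the type of step, the method and a remark on the start, and no number. The forecaster took H6b and H6a to lie opposite one another on iron, each weakening the bond across from it, and judged H6b unusually hydridic despite the single carbon monoxide. It reasoned that the electron-rich phosphine arms and the amine donor pushed further density onto iron. It read C2 as a plain dialkyl carbonyl carbon, with only mild hindrance from the chain, and mistakenly took it to be less electrophilic than an aryl ketone, though conjugation usually makes the aryl ketone the less electrophilic one. The main help, it thought, came from H7, whose contact with O8 strengthened as charge built on oxygen and lowered the barrier substantially. It judged charge separation costly in the gas phase, but reasoned that the alkoxide stayed near the cationic iron and H7, which kept the ion pair strongly held. It therefore settled on a modest barrier, a product a little uphill and a somewhat late saddle point.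

Now I open the calculation. OrbMol v2 was fitted to ωB97M-V/def2-TZVPD; a small network trained at this level on similar steps corrected the electronic energies. I weigh the energy first. Barriers are counted from the first minimum, in gas-phase electronic energy. The path crosses a saddle point 8.0 kcal/mol above the start. A single arrangement and conformer of the partners was followed, and a lower one is not ruled out. For the barrier the guess came to 11.0 kcal/mol, 3.0 kcal/mol too high. The electronic energies include no zero-point energy, and a hydrogen moves in this step. The second minimum sits 4.0 kcal/mol above the first. That leaves 4.0 kcal/mol for the reverse step. The guess for end minus start, 5.0 kcal/mol, proved 1.0 kcal/mol too high.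

How far has H6b travelled at the top? C2-H6b comes to 1.64 Å at the saddle, and at the saddle point Fe6-H6b comes to 1.64 Å. On C2-H6b at the transition state the forecaster named 1.58 Å, which is 0.06 Å too short. For Fe6-H6b in the transition state the guess came to 1.72 Å, 0.08 Å too long. I turn to the oxygen. O8···H7 measures 1.88 Å at the saddle point, and at the transition state O8-C2 comes to 1.25 Å. N7-H7 comes to 1.03 Å in the transition state. The metal's other contacts come next. Fe6-H6a measures 1.55 Å in the transition structure. Fe6-P3 stands at 2.18 Å at the saddle point, and Fe6-P5 stands at 2.18 Å in the transition structure. At the transition state Fe6-N7 is 2.08 Å. Two last remarks. At the end H6b still bridges to Fe6, a contact that is not drawn. Bond lengths at the start and the end are left out, as too few were checked.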